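A single hydrogen sits on one end of the triple bond, and on the other end sits a carbon carrying two methyl groups and a benzene ring, with a chlorine on that ring opposite the point of attachment; the partner is boron with three chlorines on it: `CC(C)(c1ccc(Cl)cc1)[C:2]#[CH:1].Cl[B:3](Cl)[Cl:7]>>CC(C)(c1ccc(Cl)cc1)/[C:2](=[CH:1]/[B:3](Cl)Cl)[Cl:7]`. The step drawn here, read from left to right, is a haloboration of an alkyne, boron and the halogen adding to one side over four centres.

C1 is the terminal alkyne carbon, the one with the hydrogen. C2 is the internal alkyne carbon, and its neighbour outside the triple bond is a carbon with no hydrogen on it, the one holding the two methyl groups and the ring. B3 is the boron of boron trichloride, and Cl7 is the one of its three chlorines that changes partner. All the species are drawn neutral, with no formal charge on any atom.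

Two bonds form in this step and one breaks. C1-B3 is a new bond, joining the terminal carbon to boron. C2-Cl7 is the other new bond, at the internal carbon. B3-Cl7 breaks. C1-C2, a triple bond in the alkyne, is a double bond in the product. Every atom on the left of the arrow stands in the single product on the right.

In that product, C1 bears its hydrogen and a boron with two chlorines, and C2 bears Cl7 and the carbon with the methyl groups and the ring. As drawn, B3 and Cl7 stand cis across the double bond.

B3LYP-D3(BJ)/def2-SVP for energies, geometries and harmonic frequencies alike, ideal gases at 298.15 K and 1 atm each; in this class two molecules meet at the saddle point, and barriers count from the separated molecules. The Gibbs free energy of activation is the electronic barrier plus the changes in zero-point energy and thermal enthalpy, plus the entropy term, which is minus the temperature times the change in entropy. On this step a correction of +13.7 kcal/mol links the electronic barrier, 5.1 kcal/mol, to the barrier in free energy, 18.8 kcal/mol. +13.6 kcal/mol is the entropy term by itself: where two molecules moved and turned freely, one unit does so at the saddle point, and the rest has become vibration. The class is counted over 87 steps: their median correction is +12.6 kcal/mol, and four in five of them fall between +11.2 kcal/mol and +13.9 kcal/mol; the step told here lies inside that range. With only the electronic barrier of a further step in hand: add 12.6 kcal/mol, keep 1.4 kcal/mol as margin; at least four of five counted steps lay inside. On this step the rule predicts 17.7 kcal/mol, the calculation finds 18.8 kcal/mol, 1.1 kcal/mol away, inside the margin.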